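What does it take, in energy, to get from one side of `FC(F)(F)[CH2:3][C:9][Cl:2]>>FC(F)(F)/[CH:3]=[CH:9]\[Cl:2]` to the other? As drawn, from left to right, this step is a 1,2-shift of hydrogen in a singlet carbene.

A sceptic reads the drawing atom by atom. On the left, C9 is bonded to C3 and Cl2 and to nothing else, while C3 carries the trifluoromethyl group, a second hydrogen and H3. On the right, the former H3 stands on C9, and a double bond joins C3 and C9. H3-C9 forms and H3-C3 breaks. C3-C9 rises to a double bond. Those are the drawn changes, and the drawing leaves several things open.

Does anything lie between the two ends? The path has a single stage. Where, then, does H3 stand at the saddle point? The optimised structure has H3-C9 at 1.34 Å and H3-C3 at 1.30 Å at the transition state. Beside these stand H3-C3 at 1.11 Å at the reactant end of the path and H3-C9 at 1.09 Å at the product end of the path.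

Is this saddle point really the passage of the hydrogen? It has a single imaginary frequency of 1313i cm-1. In that motion, H3-C9 makes up 51% of the stretching of the two forming and breaking bonds in the imaginary mode, and H3-C3 makes up 49% of the stretching of the two forming and breaking bonds in the imaginary mode.

Lengths need a second measure beside them, and here by bond order is meant the Wiberg bond order in the IAO basis, by charge the IAO charge, at B3LYP-D3(BJ)/def2-SVP. How far has each bond come? The saddle point carries an H3-C9 bond order of 0.42 at the transition state and an H3-C3 bond order of 0.47. H3-C9 has made 44% of its change in bond order, and H3-C3 has made 47% of its change in bond order. Where does that place the structure between the two ends? The transition state is central.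

Which atoms carry the charge while the hydrogen crosses? The calculation places 0.20 e on H3 at the reactant end of the path and 0.27 e on H3 at the transition state. The carbon it leaves has -0.32 e on C3 at the reactant end of the path and -0.20 e on C3 at the transition state. The carbon it reaches has -0.15 e on C9 at the reactant end of the path and -0.25 e on C9 at the transition state.

Now the opening question can be put to the energies. Energies are given in electronic energy at ωB97M-V/def2-TZVP//B3LYP-D3(BJ)/def2-SVP in the gas phase, unless something else is named, and a barrier is counted from the minimum at the reactant end of the path. For this step the calculation gives a barrier in electronic energy above the minimum at the reactant end of the path at ωB97M-V/def2-TZVP//B3LYP-D3(BJ)/def2-SVP in the gas phase that comes to 16.0 kcal/mol. And where does the step end? It ends with a reaction energy in electronic energy between the minima at the two ends of the path at ωB97M-V/def2-TZVP//B3LYP-D3(BJ)/def2-SVP in the gas phase that comes to -56.3 kcal/mol.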